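The forecaster could see the drawn structures, the list of bonds that change, and the method and medium; it could see no energy, no length and no bond order. The reaction is `CC(=O)[C:9]#[N+:4][O-:3].O=[N+]([O-])[CH:6]=[CH2:8]>>CC(=O)[C:9]1=[N:4][O:3][CH2:8][C@H:6]1[N+](=O)[O-]`, and partner A is `CC(=O)[C:9]#[N+:4][O-:3]`, which bears O3, N4 and C9, and partner B is `[CH2:8]=[CH:6][N+](=O)[O-]`, which bears C6 and C8. Read off the drawing, O3, N4 and C9 form a linear chain with a formal negative charge on O3 and a formal positive charge on N4, and C9 carries an acetyl group. In partner B, C6 carries the nitro group and C8 is the methylene end. Two new bonds are needed to reach the product: C9-C6 forms, and O3-C8 forms. The product `CC(=O)C1=NOC[C@H]1[N+](=O)[O-]` holds a ring of five atoms.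

The forecaster reasoned that the acetyl group would pull density away from C9 and leave O3 as the richer end of the chain. It reasoned likewise that the nitro group would make C8 the site open to a nucleophile, and that C6 would keep the greater share of the occupied pi density. The forecaster concluded that both contacts should be electronically sensible as paired. For the lengths, the forecaster assumed that the carbon-carbon bond would run ahead of the carbon-oxygen bond in an addition of this kind. C9-C6 was therefore expected to be the shorter of the two contacts at the saddle point. For the barrier, the forecaster judged that both partners would be poor in electrons and that the orbital match should be imperfect. It thought that the reactivity of the dipole and the nitro group on the alkene would offset this, so that the climb from the complex should stay in a middling range. For the position, the forecaster pictured a saddle point that would lie midway, with the pi systems expected to be partly disrupted and neither new bond expected to be close to its final length.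

The geometry comes first. In the optimised saddle point the reacting atoms form a ring of five atoms, and the carbon-carbon contact appears as a C9-C6 distance of 2.23 Å at the transition state. The forecast of 2.20 Å for C9-C6 was 0.03 Å too short, which counts as a hit. The carbon-oxygen contact stands at an O3-C8 distance of 2.16 Å. On this second length, the forecast of 2.35 Å for O3-C8 was 0.19 Å too long. The forecast that C9-C6 would be the shorter of the two contacts does not hold: O3-C8 is the shorter. For reference, the finished ring has a C9-C6 distance of 1.52 Å at the product end of the path and an O3-C8 distance of 1.45 Å.

The question of how far each bond has come needs a definition: bond orders are Wiberg bond orders in the IAO basis and charges are IAO charges, at B3LYP-D3(BJ)/def2-SVP. On that scale, the bond order of C9-C6 at the transition state, 0.30, and that of O3-C8, 0.29, are about the same. Within the partners, the calculation finds C9-N4 with a bond order of 2.07 at the transition state, C6-C8 with a bond order of 1.57 and N4-O3 with a bond order of 1.45. The two forming bonds have made 31% of their change in bond order on average. As for the place of the saddle point along the path, the blind forecast that the transition state would be central does not hold: this is an early transition state.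

The energies need a convention as well: unless something else is named, an energy here is a free energy (low modes after Grimme, 1 atm) at ωB97M-V/def2-TZVP on geometries from B3LYP-D3(BJ)/def2-SVP in the gas phase, and a barrier is counted from the complex of the two partners. The cost of bringing each molecule into shape is the next question, and the electronic distortion energy of partner A at B3LYP-D3(BJ)/def2-SVP in the gas phase, 18.5 kcal/mol, is larger than that of partner B, 5.5 kcal/mol. The orbital energies bear on the pairing of the partners, where the gap from the HOMO of partner A to the LUMO of partner B at B3LYP-D3(BJ)/def2-SVP, 4.9 eV, is smaller than the gap from the HOMO of partner B to the LUMO of partner A at B3LYP-D3(BJ)/def2-SVP, 5.9 eV. The ring closure ends at a -32.6 kcal/mol reaction energy in free energy (low modes after Grimme, 1 atm) between the minima at the two ends of the path at ωB97M-V/def2-TZVP//B3LYP-D3(BJ)/def2-SVP in the gas phase. The height of the climb depends on the functional and basis set applied to the fixed geometries: with the saddle point and the minima on both sides kept as optimised at B3LYP-D3(BJ)/def2-SVP, the barrier in free energy (low modes after Grimme, 1 atm) above the complex of the two partners in the gas phase comes to 17.5 kcal/mol at B3LYP-D3(BJ)/def2-SVP, 15.6 kcal/mol at B3LYP-D3(BJ)/6-31G(d), 18.2 kcal/mol at B3LYP-D3(BJ)/def2-TZVP, 17.0 kcal/mol at PBE0-D3(BJ)/def2-TZVP and 19.9 kcal/mol at ωB97M-V/def2-TZVP. The blind forecast of 17.0 kcal/mol for the barrier in free energy (low modes after Grimme, 1 atm) above the complex of the two partners at ωB97M-V/def2-TZVP//B3LYP-D3(BJ)/def2-SVP in the gas phase was 2.9 kcal/mol too low.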